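The question is how high the barrier of the step `Cc1ccc([N:7]=[N+:4]=[N-:3])cc1.COC(=O)C[C:8]#[CH:6]>>COC(=O)C[c:8]1[n:7](-c2ccc(C)cc2)[n:4][n:3][cH:6]1` is, and how its value depends on what is counted and from where.

In the azide, N7 carries the aryl ring with its para methyl group, N3 is the terminal nitrogen, and N4 stands between them. In the alkyne, C6 carries hydrogen and C8 carries the methylene of the methyl ester side chain. N7-C8 forms and N3-C6 forms.

The step drawn here, read from left to right, is a 1,3-dipolar cycloaddition of an azide to an alkyne.

From these structures the forecaster reasoned that the methylene insulates the triple bond from the ester group. It expected the alkyne to behave like a plain alkyl-substituted terminal alkyne. The forecaster thought that the aryl group on N7 next to the substituent on C8 would place this orientation a bit above the alternative one. Turning the triple bond and the cumulated azide into a ring with two new sigma bonds was expected to release much energy. The forecaster judged that lost conjugation in the aryl azide should leave the value somewhat less negative than for a simple alkyl azide, and that the contact between the aryl group and the methylene substituent should cost some energy.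

Now the height of the step. The setting, unless another is named: electronic energy, ωB97M-V/def2-TZVP//B3LYP-D3(BJ)/def2-SVP, the gas phase, with a barrier measured from the separated molecules. The calculation places the step at a barrier of 16.7 kcal/mol at ωB97M-V/def2-TZVP//B3LYP-D3(BJ)/def2-SVP in the gas phase, in electronic energy, above the separated molecules. The blind forecast of 25.0 kcal/mol for the barrier in electronic energy above the separated molecules at ωB97M-V/def2-TZVP//B3LYP-D3(BJ)/def2-SVP in the gas phase turned out 8.3 kcal/mol too high.

The next kind of energy brings in the zero-point term, and the step stands at a barrier of 17.7 kcal/mol at ωB97M-V/def2-TZVP//B3LYP-D3(BJ)/def2-SVP in the gas phase, in electronic energy with zero-point energy, above the separated molecules. Enthalpy gives a barrier of 17.2 kcal/mol at ωB97M-V/def2-TZVP//B3LYP-D3(BJ)/def2-SVP in the gas phase, in enthalpy, above the separated molecules.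

The free energy of activation is the difference in free energy between the transition state and the starting point of the count. The harmonic treatment gives a barrier of 31.3 kcal/mol at ωB97M-V/def2-TZVP//B3LYP-D3(BJ)/def2-SVP in the gas phase, in free energy (harmonic, 1 atm), above the separated molecules. Treating the low modes after Grimme gives a barrier of 32.1 kcal/mol at ωB97M-V/def2-TZVP//B3LYP-D3(BJ)/def2-SVP in the gas phase, in free energy (low modes after Grimme, 1 atm), above the separated molecules. On the molar standard state, the harmonic treatment gives a barrier of 29.4 kcal/mol at ωB97M-V/def2-TZVP//B3LYP-D3(BJ)/def2-SVP in the gas phase, in free energy (harmonic, 1 M), above the separated molecules. The low modes after Grimme on that standard state give a barrier of 30.2 kcal/mol at ωB97M-V/def2-TZVP//B3LYP-D3(BJ)/def2-SVP in the gas phase, in free energy (low modes after Grimme, 1 M), above the separated molecules.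

So far every barrier has started from the separated molecules. The other starting point is the complex that the two partners form. From there the step has a barrier of 24.2 kcal/mol at ωB97M-V/def2-TZVP//B3LYP-D3(BJ)/def2-SVP in the gas phase, in electronic energy, above the complex of the two partners. In free energy the same start gives a barrier of 25.5 kcal/mol at ωB97M-V/def2-TZVP//B3LYP-D3(BJ)/def2-SVP in the gas phase, in free energy (low modes after Grimme, 1 atm), above the complex of the two partners. Counted from the complex of the two partners the barrier in electronic energy at B3LYP-D3(BJ)/def2-SVP in the gas phase is 9.3 kcal/mol higher than counted from the separated molecules. Keep basis-set superposition in mind: with a double-zeta basis, partners that sit close use each other's basis functions, so the complex and the saddle point both come out a few kcal/mol too low relative to the separated molecules.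

Last comes where the step leads. The step has a reaction energy of -73.4 kcal/mol at ωB97M-V/def2-TZVP//B3LYP-D3(BJ)/def2-SVP in the gas phase, in electronic energy, between the separate, relaxed molecules of the two sides. The path has a reaction energy of -66.3 kcal/mol at ωB97M-V/def2-TZVP//B3LYP-D3(BJ)/def2-SVP in the gas phase, in electronic energy, between the minima at the two ends of the path. The same path shows a reaction energy of -64.1 kcal/mol at B3LYP-D3(BJ)/def2-SVP in the gas phase, in electronic energy, between the minima at the two ends of the path. The blind forecast of -60.0 kcal/mol for the reaction energy in electronic energy between the separate, relaxed molecules of the two sides at ωB97M-V/def2-TZVP//B3LYP-D3(BJ)/def2-SVP in the gas phase turned out 13.4 kcal/mol too high.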